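What can be read off the drawing alone? The reactant `C1O[C@H]1[CH2:8][C:4]#[N:9]` carries a cyano group, C4 triply bonded to N9, on the methylene carbon C8. On its other side C8 is joined to a carbon of an epoxide ring, a ring of three atoms holding one oxygen. The product `C1O[C@H]1[CH2:8][N+:9]#[C-:4]` has the same skeleton, but now N9 is the atom attached to C8, with a formal positive charge on N9 and a formal negative charge on C4. Two bonds are involved. C4-C8 breaks, and N9-C8 forms. At the transition state the three reacting atoms make a ring of three.

What would one expect without a calculation? The forecaster reasoned that the epoxide would be a spectator, being one carbon removed from the migrating centre. It pictured C8 bridged between C4 and N9, with positive charge expected to build on C8. The forecaster reasoned that a primary carbon should carry such charge poorly, so the barrier should be costly. The forecaster thought that the product would be the less stable isomer, so the transition state should be late. On the sequence, the forecaster argued that C4-C8 would have to stretch before N9 could come within bonding distance of C8, so the breaking should come ahead of the forming. The forecaster pictured one swing over one saddle, and expected the path to run in one stage.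

Each of these claims needs a number. Two conventions have to be fixed beforehand. On energies: barriers are counted from the minimum at the reactant end of the path; unless something else is named they are given in electronic energy, in the gas phase, at B3LYP-D3(BJ)/def2-SVP. On bonding: bond orders are Wiberg bond orders in the IAO basis.

How high is the saddle? The calculation gives a barrier of 63.9 kcal/mol in electronic energy above the minimum at the reactant end of the path at B3LYP-D3(BJ)/def2-SVP in the gas phase. A second functional on the same geometry gives a barrier of 58.6 kcal/mol in electronic energy above the minimum at the reactant end of the path at ωB97M-V/def2-TZVP//B3LYP-D3(BJ)/def2-SVP in the gas phase. On the height: the blind forecast of 64.0 kcal/mol for the barrier in electronic energy above the minimum at the reactant end of the path at B3LYP-D3(BJ)/def2-SVP in the gas phase came out 0.1 kcal/mol too high, which counts as a hit.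

Where on the path does that saddle stand? According to the calculation, the transition state comes at 43% of the stretch of the path in which the bonds change. On the position, the blind forecast that the transition state would be late does not hold: judged by how far the bond changes have come, the transition state is central.

What does the triangle look like just past the top, where C8 is held by both ends of the cyano group? In the calculation, 49% into the stretch of the path in which the bonds change, the electronic energy at B3LYP-D3(BJ)/def2-SVP in the gas phase stands at 63.4 kcal/mol above the minimum at the reactant end of the path; N9-C8 is 1.80 Å long (bond order 0.53), C4-C8 is 1.85 Å long (0.46). The two lengths and the two bond orders there are the things to set side by side.

Which bond reaches its midpoint where? The calculation finds that C4-C8 is half changed at 43% of the stretch of the path in which the bonds change, and that N9-C8 is half changed at 48% of that stretch. On the sequence: the blind forecast that C4-C8 would change before N9-C8 along the path stays open: the calculation does not settle it.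

Is there a shelf anywhere on the descent? On the shape of the path, the forecast that the path would run in one stage holds: along the path the bonds change in one stage.

The remaining thing to know is how the atoms stand near the product end of the stretch, and what energy is still held there. In the calculation, 97% into the stretch of the path in which the bonds change, the electronic energy at B3LYP-D3(BJ)/def2-SVP in the gas phase stands at 39.9 kcal/mol above the minimum at the reactant end of the path; N9-C8 is 1.49 Å long (bond order 0.92), C4-C8 is 2.27 Å long (0.07).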